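Question: for the step `CO/[C:5](C)=[N:7]/[CH:6]=[CH:4]/C>>CO[C:5]1(C)[N:7]=[CH:6][CH:4]1C`, what barrier does the calculation give, and where does this step stand in its class?

C5 carries a methoxy group and a methyl group and has its double bond to N7; C4 carries a methyl group and a hydrogen and has its double bond to C6; C6 carries a hydrogen, and N7 carries no hydrogen. What changes in this step is this: a carbon-carbon bond forms, a carbon-nitrogen single bond becomes a double bond, a carbon-carbon double bond becomes a single bond and a carbon-nitrogen double bond becomes a single bond; the class of this step holds steps that start from one molecule, taken from a public data set and computed anew, that share one pattern of such changes with it. The sorting looks at the changing bonds and at which of them share an atom, at nothing beyond in the molecule; the members hold up to 10 non-hydrogen atoms.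

The reactant is an open-chain imidate whose nitrogen N7 carries a propenyl group, and its reacting atoms run in a chain, C5, N7, C6, C4, with the two double bonds joined through the single bond C6-N7. The chain ends C5 and C4 are the atoms that meet: C5-C4 forms. C6-C4 drops to a single bond, C6-N7 rises to a double bond, and C5-N7 drops to a single bond. The product holds a new ring of four atoms with one nitrogen in it: C5 is now a saturated ring carbon bearing the methoxy and methyl groups, C4 a saturated ring carbon bearing its methyl group and a hydrogen, and C6 bears a hydrogen and the double bond to N7.

Electronic energies in the gas phase, barriers from the minimum at the reactant end of the path; both levels on geometries from B3LYP-D3(BJ)/def2-SVP. At B3LYP/def2-SVP this step's barrier is 43.6 kcal/mol, at B3LYP-D3(BJ)/def2-SVP 42.6 kcal/mol: a move by -1.0 kcal/mol. In its class, 289 steps computed alike, the same change comes to -0.3 kcal/mol in the median and to between -0.8 kcal/mol and +0.1 kcal/mol in eight of ten: this step lies under the lower end of that span. In the median the class hardly moves, by -0.3 kcal/mol: what matters is the allowance; the barrier at B3LYP-D3(BJ)/def2-SVP of a next step computed alike is estimated by its barrier at B3LYP/def2-SVP with the class's median added, give or take 0.5 kcal/mol: of the steps counted, eight of ten or more bear that out. Taken as it is, this step's barrier at B3LYP/def2-SVP misses the one at B3LYP-D3(BJ)/def2-SVP by 1.0 kcal/mol; adding the median gives 43.3 kcal/mol and leaves 0.7 kcal/mol: outside the allowance. The 289 steps counted include this step.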